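Two bonds matter in `c1ccc(/[CH:7]=[CH:1]\[CH2:6][N:2]=[N+:9]=[N-:8])cc1>>c1ccc([C@H:7]([N:8]=[N+:9]=[N-:2])[CH:1]=[CH2:6])cc1`: N8-C7 forms and N2-C6 breaks. I read the rest off the drawing. C1-C7 drops to a single bond, and C6-C1 rises to a double bond. The three nitrogens stay linked as one chain. N2 is the atom on C6 on the left, and N8 is the atom on C7 on the right. C7 keeps its phenyl ring on both sides of the arrow.

The step drawn here, read from left to right, is a [3,3]-sigmatropic shift of an allylic azide (Winstein rearrangement).

That leaves me two questions. How high is the climb to the saddle point? And which number do I call the barrier, when one saddle point can carry several? I fix my terms now.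

The level is ωB97M-V/def2-TZVP//B3LYP-D3(BJ)/def2-SVP in the gas phase and the energies are given in electronic energy, unless something else is named; a barrier is counted from the reactant at its lowest located minimum.

I start with the bare number. The saddle point carries a barrier in electronic energy above the reactant at its lowest located minimum at ωB97M-V/def2-TZVP//B3LYP-D3(BJ)/def2-SVP in the gas phase that comes to 28.1 kcal/mol.

Now I go through the kinds of energy, one at a time. Zero-point energy is the next term. With it I write down a barrier in electronic energy with zero-point energy above the reactant at its lowest located minimum at ωB97M-V/def2-TZVP//B3LYP-D3(BJ)/def2-SVP in the gas phase that comes to 26.7 kcal/mol.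

Enthalpy comes next, and the step has a barrier in enthalpy above the reactant at its lowest located minimum at ωB97M-V/def2-TZVP//B3LYP-D3(BJ)/def2-SVP in the gas phase that comes to 26.4 kcal/mol. I note the same move on the other level too: going from electronic energy to enthalpy at B3LYP-D3(BJ)/def2-SVP in the gas phase lowers the barrier, counted from the reactant at its lowest located minimum, by 1.7 kcal/mol.

Now free energy. I take the harmonic treatment and write a barrier in free energy (harmonic, 1 atm) above the reactant at its lowest located minimum at ωB97M-V/def2-TZVP//B3LYP-D3(BJ)/def2-SVP in the gas phase that comes to 27.9 kcal/mol.

What happens with the low modes? Their treatment gives a barrier in free energy (low modes after Grimme, 1 atm) above the reactant at its lowest located minimum at ωB97M-V/def2-TZVP//B3LYP-D3(BJ)/def2-SVP in the gas phase that comes to 27.4 kcal/mol. I check that move as well: going from electronic energy to free energy (low modes after Grimme, 1 atm) at B3LYP-D3(BJ)/def2-SVP in the gas phase moves the barrier, counted from the reactant at its lowest located minimum, by 0.7 kcal/mol, which counts as about the same.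

One choice remains inside free energy. A standard state is the reference concentration at which each species is counted in a free energy. I change that reference and get a barrier in free energy (harmonic, 1 M) above the reactant at its lowest located minimum at ωB97M-V/def2-TZVP//B3LYP-D3(BJ)/def2-SVP in the gas phase that comes to 27.9 kcal/mol. The low-mode treatment then gives a barrier in free energy (low modes after Grimme, 1 M) above the reactant at its lowest located minimum at ωB97M-V/def2-TZVP//B3LYP-D3(BJ)/def2-SVP in the gas phase that comes to 27.4 kcal/mol.

Now the zero. So far every count has shared one starting point. The path has its own end on the reactant side, and that is a second starting point. From it I get a barrier in electronic energy above the minimum at the reactant end of the path at ωB97M-V/def2-TZVP//B3LYP-D3(BJ)/def2-SVP in the gas phase that comes to 28.4 kcal/mol.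

Where does the step lead? I look at the two ends of the path.

The step has a 1.9 kcal/mol reaction energy in electronic energy between the minima at the two ends of the path at ωB97M-V/def2-TZVP//B3LYP-D3(BJ)/def2-SVP in the gas phase.

The step shows a 3.1 kcal/mol reaction energy in electronic energy between the minima at the two ends of the path at B3LYP-D3(BJ)/def2-SVP in the gas phase.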